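`[H]/N=[C:2]1\[N-:6][C@@:1](C)(O)[N@H+:3]1N`

The forecaster thought first of the ring: four atoms, C1, N3, C2 and N6, drawn with a positive formal charge on N3 and a negative one on N6. Let us put the structure up, `[H]/N=[C:2]1\[N-:6][C@@:1](C)(O)[N@H+:3]1N`, and next to it the open chain `[H]/N=[C:2](\[N:6]=[C:1](/C)O)[NH:3]N`. C1 bears a methyl group and a hydroxyl group, N3 bears an amino group and a hydrogen, and C2 carries the imine outside the ring. As drawn, N3-C1 breaks, and no formal charge is left in the product.

Now the reasoning, as we retell it. The forecaster reasoned that the lone pair on N6 would push toward C1 while N3 departs. It reasoned that the hydroxyl group on C1 could steady any positive character developing there. The forecaster argued that the opening of a small ring and the cancelling of the two charges should release a good deal of energy. The forecaster inferred that the transition state should therefore come early on the way. The barrier was expected to be low, with the starting ring sitting in a shallow well. The forecaster assumed that the breaking bond would already be stretched in the starting ring by the cationic nitrogen, so that a short further stretch should be enough to reach the top. The geometry there was expected to look like a ring still.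

We turn to the calculation, and we begin with geometry. The calculation gives N3-C1 measuring 1.62 Å at the reactant end of the path. At the saddle point it gives N3-C1 measuring 1.92 Å at the transition state, and the mode that carries the system over has a single imaginary frequency of 293i cm-1. The reacting atoms there form a ring of four atoms.

How far has the bonding moved at that point? A word on terms: by bond order is meant the Wiberg bond order in the IAO basis, by charge the IAO charge, at B3LYP-D3(BJ)/def2-SVP. The calculation gives a bond order of 0.45 for N3-C1 at the transition state, and N3-C1 has made 41% of its change in bond order. Around the rest of the ring we find a bond order of 0.86 for N3-C2, a bond order of 1.22 for C1-N6 and a bond order of 1.30 for C2-N6. As for the course of events, along the path the bonds change in one stage.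

What do the two atoms of the breaking bond carry? For the nitrogen the calculation gives a charge of -0.09 e on N3 at the reactant end of the path and a charge of -0.20 e on N3 at the transition state. For the carbon it gives a charge of 0.44 e on C1 at the reactant end of the path and a charge of 0.47 e on C1 at the transition state.

Now we need energies, and a convention for them: what follows is electronic energy at ωB97M-V/def2-TZVP on geometries from B3LYP-D3(BJ)/def2-SVP in the gas phase wherever nothing else is named, with each barrier counted from the minimum at the reactant end of the path. For the climb the calculation gives a barrier of 4.5 kcal/mol in electronic energy above the minimum at the reactant end of the path at ωB97M-V/def2-TZVP//B3LYP-D3(BJ)/def2-SVP in the gas phase. For the whole step it gives a reaction energy of -32.5 kcal/mol in electronic energy between the minima at the two ends of the path at ωB97M-V/def2-TZVP//B3LYP-D3(BJ)/def2-SVP in the gas phase.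

That leaves us to go through the items one at a time. On the height of the climb: the blind forecast of 4.0 kcal/mol for the barrier in electronic energy above the minimum at the reactant end of the path at ωB97M-V/def2-TZVP//B3LYP-D3(BJ)/def2-SVP in the gas phase came out 0.5 kcal/mol too low, which counts as a hit. On the length of the breaking bond: the blind forecast of 1.85 Å for N3-C1 at the transition state came out 0.07 Å too short, which counts as a hit. On the position of the saddle point along the path: the blind forecast that the transition state would be early does not hold: this is a central transition state.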